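The three-atom component `C[N+:2](=[CH2:7])[N-:9]C(=O)C(F)(F)F` has a methyl group and a methylene end on N2: C7 is the methylene carbon, doubly bonded to the positively charged N2. N2 is joined to N9, the nitrogen with the formal negative charge, and N9 bears the trifluoroacetyl group. The alkyne `CO[C:8]#[CH:3]` has a methoxy group on C8 and a hydrogen on C3. Its two carbons differ, and so do the two ends of its partner, C7 and N9. Two orientations are possible, and each joins both ends of the three-atom component to the ends of the alkyne.

In the substituted carbon at carbon path, `C[N+:2](=[CH2:7])[N-:9]C(=O)C(F)(F)F.CO[C:8]#[CH:3]>>CO[C:8]1=[CH:3][N:9](C(=O)C(F)(F)F)[N:2](C)[CH2:7]1`, C7-C8 forms and N9-C3 forms. The methoxy carbon becomes bound to the methylene carbon, and the hydrogen-bearing alkyne carbon to the acylated nitrogen, as in `COC1=CN(C(=O)C(F)(F)F)N(C)C1`. In the substituted carbon at nitrogen path, `C[N+:2](=[CH2:7])[N-:9]C(=O)C(F)(F)F.CO[C:8]#[CH:3]>>CO[C:8]1=[CH:3][CH2:7][N:2](C)[N:9]1C(=O)C(F)(F)F`, the pairing is reversed: C7-C3 forms and N9-C8 forms, and `CO[C:8]1=[CH:3][CH2:7][N:2](C)[N:9]1C(=O)C(F)(F)F` has the methoxy carbon on the acylated nitrogen. On either path the double bond C7-N2 drops to a single bond, and the triple bond C8-C3 is drawn double in the product. Each product is a five-membered ring holding both nitrogens.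

From the drawings alone, the forecaster reasoned that the trifluoroacetyl group would pull electron density out of N9 and leave the whole three-atom component electron-poor. The forecaster reasoned that the methoxy oxygen would push electron density onto C3, and that C8 would tolerate positive character. The controlling interaction should then run from the filled orbital of the alkyne to the empty orbital of the three-atom component. The forecaster pictured that empty orbital as concentrated on C7. C3 should therefore reach for C7, and C8 should close onto N9. The forecaster judged that the substituted carbon at carbon path would be an electronic mismatch, with C3 forced onto N9 and the methoxy carbon set against C7. The forecaster expected that the substituted carbon at nitrogen path would have the lower barrier, and it guessed a size for the gap between the two.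

Unless something else is named, barriers are counted from the separated molecules and given in electronic energy, in the gas phase, at ωB97M-V/def2-TZVP//B3LYP-D3(BJ)/def2-SVP. The blind forecast that the substituted carbon at nitrogen path would have the lower barrier holds: the barrier in electronic energy above the separated molecules at ωB97M-V/def2-TZVP//B3LYP-D3(BJ)/def2-SVP in the gas phase on the substituted carbon at carbon path, 12.7 kcal/mol, is higher than that on the substituted carbon at nitrogen path, 6.3 kcal/mol. On the size of the separation, the blind forecast of 3.0 kcal/mol for the gap by which the substituted carbon at nitrogen path would lie below the other, both barriers taken in electronic energy above the separated molecules at ωB97M-V/def2-TZVP//B3LYP-D3(BJ)/def2-SVP in the gas phase, came out 3.4 kcal/mol too small.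

Each forming bond can be traced by its order on the way to the transition state; bond orders are Wiberg bond orders in the IAO basis, at B3LYP-D3(BJ)/def2-SVP. Where the methoxy carbon meets the methylene end, the bonds in question are C7-C8 and N9-C3. C7-C8 has made 31% of its change in bond order at the transition state of the substituted carbon at carbon path, and N9-C3 has made 20% of its change in bond order. The other path closes through C7-C3 and N9-C8. C7-C3 has made 40% of its change in bond order at the transition state of the substituted carbon at nitrogen path, and N9-C8 has made 9% of its change in bond order.

The two barriers can now be set side by side. The substituted carbon at nitrogen path is favoured over the substituted carbon at carbon path, of the paths computed: the barrier in electronic energy above the separated molecules at ωB97M-V/def2-TZVP//B3LYP-D3(BJ)/def2-SVP in the gas phase of the substituted carbon at carbon path lies 6.4 kcal/mol above that of the substituted carbon at nitrogen path.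

What sets the two transition states apart? How far has each come overall? The mean share of their change in bond order that the two forming bonds have made at the transition state of the substituted carbon at nitrogen path, 25%, and that at the transition state of the substituted carbon at carbon path, 26%, are about the same. And how evenly do the two forming bonds share the change? The synchronicity at the transition state of the substituted carbon at nitrogen path, 0.37, is smaller than that at the transition state of the substituted carbon at carbon path, 0.77. Bond by bond, at the transition state of the substituted carbon at nitrogen path, N9-C8 is less advanced than C7-C3. As for the position along the path, the transition state is early in both paths.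

The two products come next. The reaction energy in electronic energy between the separate, relaxed molecules of the two sides at ωB97M-V/def2-TZVP//B3LYP-D3(BJ)/def2-SVP in the gas phase on the substituted carbon at nitrogen path, -64.9 kcal/mol, is higher than that on the substituted carbon at carbon path, -67.8 kcal/mol. For the same two transition states, one further pair of barriers remains. The barrier in electronic energy above the separated molecules at B3LYP-D3(BJ)/def2-SVP in the gas phase on the substituted carbon at carbon path, 6.7 kcal/mol, is higher than that on the substituted carbon at nitrogen path, 0.0 kcal/mol.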